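On the board: `C=[C:9](N)[CH:1](N)[C:6](C)=[O:8]>>C=[C:9](N)[O:8]/[C:6](C)=[CH:1]/N` as the first reaction and `C1OC[C@@H:10]([OH:2])[CH2:7]1>>C(OC[CH:10]=[O:2])[CH3:7]` as the second reaction. Which of the two has the higher barrier, the shift of an aminovinyl group from carbon to oxygen or the opening of a hydroxylated ring ether to an open-chain aldehyde, and does the gap between them read the same in electronic energy and in free energy?

Let us start with the first reaction and read the reactant atom by atom. C1 is a carbon with one hydrogen and one amino group on it. It has two carbon neighbours. One is C9, an alkene carbon that carries an amino group of its own and is double-bonded to a terminal methylene. The other is C6, a carbonyl carbon that carries a methyl group and is double-bonded to O8. So we are looking at a methyl ketone with an amino group on the carbon next to the carbonyl, and that same carbon bears the aminovinyl group.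

Now we trace the atoms to the product. C9 ends up on oxygen. C9-C1 breaks and C9-O8 forms. C6-C1 rises to a double bond, and C6-O8 drops to a single bond. What stands at the end is an ether: O8 joins C9 and C6, each of them an alkene carbon. O8 starts with one neighbour and ends with two. C1 starts with three heavy neighbours and ends with two. The ketone is gone, and a new alkene links C6 to C1, with the amino group still on C1. The methylene end on C9 and the methyl group on C6 come through untouched. So does every hydrogen: the ones on the methylene end, on the two amino groups, on C1 and on the methyl group all keep their places. In the transition state the reacting atoms C9, C1, C6 and O8 form a ring of four atoms.

We turn to the second reaction. Its reactant is a saturated ring of five atoms, four carbons and one oxygen, a cyclic ether. C10 is the ring carbon that bears the hydroxyl group, and it has one hydrogen of its own. O2 is the hydroxyl oxygen and H2 the hydrogen on it. C7 is a ring methylene bonded to C10. The other two ring carbons are methylenes that flank the ring oxygen.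

C10-C7 breaks, and that opens the ring. O2-H2 breaks and C7-H2 forms, which carries H2 from the oxygen to C7. O2-C10 rises to a double bond. C7 starts bonded to two ring carbons and ends bonded to one carbon. C10 starts with three heavy neighbours and ends with two. The product is an open chain with the old ring oxygen as an ether link in its middle. On one side of that oxygen stands an ethyl group whose methyl carbon is C7; on the other stands a methylene and then an aldehyde, with C10 as its carbon and O2 as its oxygen. In the transition state the reacting atoms O2, H2, C7 and C10 form a ring of four atoms.

Now the two side by side. Each reaction breaks one carbon-carbon bond, and each passes through a ring of four reacting atoms. The carbonyl group runs opposite ways: the first reaction starts with a ketone and loses it, the second reaction starts with an alcohol and ends with an aldehyde. The first reaction is an open chain from start to end, while the second reaction starts as a ring and ends as a chain. The second reaction carries two oxygens in its reactant, and the first reaction carries one oxygen and two nitrogens.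

In this pairing, in the second reaction a hydrogen is among the atoms whose bonds form or break, in the first reaction none is; both start from one molecule and end as one; the two are paired because their electronic barriers lie within 5.0 kcal/mol, their heavy atoms within three, they share no molecule and are not of one class. All barriers here stand at ωB97M-V/def2-TZVP on geometries from B3LYP-D3(BJ)/def2-SVP in the gas phase; each barrier is counted from the minimum at the reactant end of the path. A frequency calculation at B3LYP-D3(BJ)/def2-SVP gives the zero-point and thermal terms; the temperature is 298.15 K.

For the first reaction, in kcal/mol: 89.6 in electronic energy, 85.9 with zero-point energy, 86.4 as an enthalpy, 85.6 as a free energy (harmonic, 1 atm), 85.5 as a free energy (low modes after Grimme, 1 M).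

From electronic energy to free energy, the second reaction's barrier in kcal/mol reads 88.1 (electronic energy), 82.6 (zero-point energy added), 82.6 (enthalpy), 82.6 (free energy, harmonic, 1 atm), 82.6 (free energy, low modes after Grimme, 1 M).

Moving the standard state from 1 atm to 1 M leaves both free-energy barriers as they are: in each reaction one species goes in and one saddle point comes out. The low modes' treatment after Grimme moves the first reaction's barrier by -0.1 and the second's by 0.0 kcal/mol in the last step, apart from the standard state.

The first reaction's barrier is the higher in both: by 1.5 kcal/mol in electronic energy and by 2.9 kcal/mol in free energy (low modes after Grimme, 1 M), a gap wider by 1.4 kcal/mol. Zero-point energy gives +1.8, the step to enthalpy +0.5, the step to free energy -0.8 and the last step -0.1 kcal/mol to the first reaction's barrier less the second's; a plus raises the first reaction's barrier against the second's. Of the four steps zero-point energy moves the gap most; that step leads in 74 of every 100 pairs of this kind (a hydrogen at the changing bonds in one reaction alone; both from one molecule to one) chosen as this one is, computed alike, in which one step leads at all; zero-point energy and the step to free energy pull against each other. Zero-point energy shifts the second reaction's barrier by -5.5 and the first reaction's by -3.7 kcal/mol; the lower of the two steps is the second reaction's.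

In the drawing of the second reaction, O2-H2, a bond that breaks, is the hydroxyl group's bond on the ring carbon C10. Counted off the drawings, the first reaction has ten bonds to hydrogen at its start and the second eight. Above 2,500 cm-1 the first reaction has ten modes in the reactant and ten at the saddle point, the second eight and seven; in both the first count equals the number of bonds to hydrogen atoms; in the second reaction one bond to hydrogen breaks, O2-H2, and one such mode is missing at the saddle point; in the first reaction none breaks and none is missing. The modes above 2,500 cm-1 move the first reaction's barrier by +0.3 and the second's by -5.8 kcal/mol: the second reaction's part is the lower; all other modes together move the first's by -4.0 and the second's by +0.3 kcal/mol. As in 79 of 100 pairs of this kind, the reaction with a hydrogen among the atoms whose bonds form or break has the lower zero-point step; this share is counted over all pairs of the kind, and asks only which zero-point step is the lower. The modes above 2,500 cm-1 are the stretches of the bonds to hydrogen; in the second reaction the hydrogen whose bond breaks has no such stretch at the saddle point, and that stretch's zero-point energy comes off the barrier; of the gap of 6.1 kcal/mol that the modes above 2,500 cm-1 put between the two zero-point steps, all other modes together close 4.3 kcal/mol again.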